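`CC(=O)OCc1ccccc1-[c:8]1[n:7][n:9][n:1](C)[n:6]1`

A methyl group sits on N1 and an aryl ring sits on C8 of the tetrazole in the reaction `CC(=O)OCc1ccccc1-[c:8]1[n:7][n:9][n:1](C)[n:6]1>>CC(=O)OCc1ccccc1[C:8]#[N+:6][N-:1]C.[N:7]#[N:9]`. The step drawn here, read from left to right, is a loss of dinitrogen from a 2,5-disubstituted tetrazole to a nitrile imine.

The tetrazole ring has five atoms, one carbon and four nitrogens, joined in the sequence C8, N7, N9, N1, N6 and back to C8. Of these, C8 and N1 bear substituents, whereas N7, N9 and N6 bear none. The aryl ring on C8 is a benzene ring with two substituents on neighbouring ring carbons: the tetrazole and an acetoxymethyl group, whose methylene carbon is bonded to the benzene ring and to the oxygen of an acetate ester. The ester group and the benzene ring keep all their bonds as drawn, and the reacting atoms all belong to the tetrazole ring. Going round that ring, N6 alone stands between C8 and N1 on one side, and the adjacent pair N7 and N9 stands between them on the other.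

Two bonds break and none forms: C8-N7 breaks, and N1-N9 breaks. These two breaks cut the adjacent pair N7 and N9 out of the ring as one unit, and one molecule becomes two. C8-N6 rises to a triple bond. N9-N7 also rises to a triple bond, and the pair N7 and N9 departs as `N#N`. The other product, `C[N-:1][N+:6]#[C:8]c1ccccc1COC(C)=O`, is an open chain with no tetrazole ring. New in it are the formal charges, positive on N6 and negative on N1, where the methyl group remains; the aryl ring remains on C8.

Both barriers count from the reactant at its lowest located minimum, at B3LYP-D3(BJ)/def2-SVP, with geometries and harmonic frequencies of that level, as an ideal gas at 298.15 K and 1 atm; in this class one molecule passes through the saddle point. The Gibbs free energy of activation is the electronic barrier plus the changes in zero-point energy and thermal enthalpy, plus the entropy term, which is minus the temperature times the change in entropy. A correction of -4.0 kcal/mol leads from 40.8 kcal/mol in electronic energy to 36.8 kcal/mol in free energy. By itself the entropy term is -1.0 kcal/mol: on one molecule's way to the saddle point, translation and nearly all rotation stay as they were. In the 197 reactions counted for this class the median correction is -4.7 kcal/mol, four in five from -5.0 kcal/mol to -4.1 kcal/mol; here it lies over that range. For a further reaction of the class: its electronic barrier less 4.7 kcal/mol, margin 0.6 kcal/mol: enough in at least four of five counted reactions. For this reaction the median correction gives 36.1 kcal/mol, the computed barrier 36.8 kcal/mol: a gap of 0.7 kcal/mol, outside the margin.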